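How high is the barrier of this step, and which number should I quote for it?

Begin with the reacting atoms in `C=CC[N:1]=[N+:2]=[N-:6].C[C:5](CO)=[CH2:8]>>C=CC[N:1]1[N:2]=[N:6][C@@:5](C)(CO)[CH2:8]1`. N1 carries the allyl group, N6 is the bare end of the azide chain, and N2 stands between them. C5 bears a methyl and a hydroxymethyl group, while C8 is an unsubstituted methylene end. N1-C8 and N6-C5 form, C8-C5 and N1-N2 drop to single bonds, and a five-membered ring closes. The step drawn here, read from left to right, is a 1,3-dipolar cycloaddition of an azide to an alkene.

Here is what a forecaster who saw only the structures would say. The forecaster judged that the step would be intrinsically slow. It reasoned that an alkene carrying only alkyl and hydroxymethyl groups would get no frontier-orbital boost. It thought the two groups on C5 would add some cost as N6 approached. The forecaster reasoned that closing the ring would clearly release energy. It expected the azo link and the quaternary C5 to keep that gain below the one from an alkyne.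

Now to the calculation. Let us fix the setting, unless another is named: electronic energy, ωB97M-V/def2-TZVP//B3LYP-D3(BJ)/def2-SVP, the gas phase, with a barrier measured from the separated molecules. The calculation finds a barrier of 19.8 kcal/mol above the separated molecules, in electronic energy at ωB97M-V/def2-TZVP//B3LYP-D3(BJ)/def2-SVP in the gas phase. The blind forecast of 25.0 kcal/mol for the barrier in electronic energy above the separated molecules at ωB97M-V/def2-TZVP//B3LYP-D3(BJ)/def2-SVP in the gas phase lies 5.2 kcal/mol over the calculated value.

The same saddle point can be quoted in other kinds of energy, so let us go through them. Adding the zero-point term brings us to a barrier of 21.1 kcal/mol above the separated molecules, in electronic energy with zero-point energy at ωB97M-V/def2-TZVP//B3LYP-D3(BJ)/def2-SVP in the gas phase. The enthalpy of activation is the enthalpy difference between transition state and reactants, which adds zero-point and thermal energy to the electronic energy. Here that quantity appears as a barrier of 20.4 kcal/mol above the separated molecules, in enthalpy at ωB97M-V/def2-TZVP//B3LYP-D3(BJ)/def2-SVP in the gas phase. The harmonic free energy comes to a barrier of 34.4 kcal/mol above the separated molecules, in free energy (harmonic, 1 atm) at ωB97M-V/def2-TZVP//B3LYP-D3(BJ)/def2-SVP in the gas phase. Treating the low modes after Grimme gives a barrier of 34.8 kcal/mol above the separated molecules, in free energy (low modes after Grimme, 1 atm) at ωB97M-V/def2-TZVP//B3LYP-D3(BJ)/def2-SVP in the gas phase. A change of standard state in the harmonic free energy gives a barrier of 32.5 kcal/mol above the separated molecules, in free energy (harmonic, 1 M) at ωB97M-V/def2-TZVP//B3LYP-D3(BJ)/def2-SVP in the gas phase. The same change with the Grimme treatment gives a barrier of 32.9 kcal/mol above the separated molecules, in free energy (low modes after Grimme, 1 M) at ωB97M-V/def2-TZVP//B3LYP-D3(BJ)/def2-SVP in the gas phase.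

There remains the starting point of the count. The minimum at the reactant end of the path is a zero of its own, and from it comes a barrier of 24.5 kcal/mol above the complex of the two partners, in electronic energy at ωB97M-V/def2-TZVP//B3LYP-D3(BJ)/def2-SVP in the gas phase. The free energy from that zero stands at a barrier of 27.5 kcal/mol above the complex of the two partners, in free energy (harmonic, 1 M) at ωB97M-V/def2-TZVP//B3LYP-D3(BJ)/def2-SVP in the gas phase. Counted from the complex of the two partners the barrier in electronic energy at B3LYP-D3(BJ)/def2-SVP in the gas phase is 7.6 kcal/mol higher than counted from the separated molecules. Keep basis-set superposition in mind: with a double-zeta basis, partners that sit close use each other's basis functions, so the complex and the saddle point both come out a few kcal/mol too low relative to the separated molecules.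

Where does the step lead? The step has a -34.9 kcal/mol reaction energy between the separate, relaxed molecules of the two sides, in electronic energy at ωB97M-V/def2-TZVP//B3LYP-D3(BJ)/def2-SVP in the gas phase. The blind forecast of -26.0 kcal/mol for the reaction energy in electronic energy between the separate, relaxed molecules of the two sides at ωB97M-V/def2-TZVP//B3LYP-D3(BJ)/def2-SVP in the gas phase lies 8.9 kcal/mol over the calculated value. The path has a -28.6 kcal/mol reaction energy between the minima at the two ends of the path, in electronic energy at ωB97M-V/def2-TZVP//B3LYP-D3(BJ)/def2-SVP in the gas phase. It also shows a -24.4 kcal/mol reaction energy between the minima at the two ends of the path, in electronic energy at B3LYP-D3(BJ)/def2-SVP in the gas phase.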